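The bonds to be made and broken in `O=C[CH2:9][CH3:1].N=[C:6]=[NH:7]>>O=C[CH:9]=[CH2:1].[H]/N=[CH:6]/[NH2:7]` go by its labels: C6-H9 and N7-H1 form, H9-C9 and H1-C1 break. A carbon-hydrogen bond forms, a hydrogen-nitrogen bond forms, two carbon-hydrogen bonds break, a carbon-carbon single bond becomes a double bond and a carbon-nitrogen double bond becomes a single bond: this pattern the step shares with the other members of its class, steps that start from two molecules, all from a public data set, all recomputed alike. Membership goes by the changing bonds and by which of them share an atom, not by what else the molecules bear; the largest member has 9 non-hydrogen atoms.

What are the two molecules? One is propanal, an aldehyde whose chain runs from the aldehyde carbon to C9 and on to the methyl carbon C1. C9 is the methylene carbon next to the carbonyl group; it carries H9 and one further hydrogen. C1 carries H1 and two further hydrogens. The other is carbodiimide, a chain of three heavy atoms: C6 stands in the middle with a double bond to each nitrogen, and N7 is one of those nitrogens, with one hydrogen of its own.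

How are the reacting atoms linked? The two hydrogens travel from adjacent carbons to adjacent atoms of the partner. At the saddle point the reacting atoms form a ring of six atoms: C9, C1, H1, N7, C6 and H9.

What is new in the products? C9-C1 rises to a double bond, giving propenal, with C1 now a methylene end. N7-C6 drops to a single bond, giving formamidine: C6 now bears the former H9, and N7 is an amino group carrying the former H1.

Counted from the separated molecules: electronic energies, gas phase, geometries from B3LYP-D3(BJ)/def2-SVP throughout. +10.6 kcal/mol: by so much this step's barrier moves from B3LYP-D3(BJ)/def2-SVP, 53.1 kcal/mol, to ωB97M-V/def2-TZVP, 63.7 kcal/mol. Eight of ten of the 54 steps of its class computed alike show a move between +8.4 kcal/mol and +11.5 kcal/mol, with a median of +9.5 kcal/mol: this step lies inside that span. For a next step of this class computed alike, add the class's median to its barrier at B3LYP-D3(BJ)/def2-SVP and allow 2.0 kcal/mol either way for the barrier at ωB97M-V/def2-TZVP: in the class itself that held for eight of ten or more of the steps. Left as it stands, this step's 53.1 kcal/mol at B3LYP-D3(BJ)/def2-SVP lies 10.6 kcal/mol from its barrier at ωB97M-V/def2-TZVP; adding the median gives 62.6 kcal/mol and leaves 1.1 kcal/mol: within the allowance. This step is itself among the 54 steps counted.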